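What must happen to the bonds in `Fc1ccccc1S[C:7]([O:8][CH2:4][CH:2]=[CH2:6])=[S:9]>>Fc1ccccc1S[C:7](=[O:8])[S:9][CH2:6][CH:2]=[CH2:4]`, and what barrier does this step have? The bond S9-C6 has to be made and the bond O8-C4 has to be broken. The step drawn here, read from left to right, is a concerted [3,3] rearrangement of an O-allylic thiono compound to the S-allylic thiolo compound. The reactant `[CH2:6]=[CH:2][CH2:4][O:8][C:7](=[S:9])Sc1ccccc1F` is built around C7, which carries three heteroatoms: S9 by a double bond, O8 by a single bond, and a second sulfur by a single bond. That second sulfur bears a benzene ring with fluorine on the ring carbon next to the one bonded to sulfur. O8 carries the allyl chain, in which C4 is the methylene bonded to O8, C2 bears one hydrogen, and C6 is the terminal methylene, double-bonded to C2. At the saddle point the reacting atoms form a ring of six atoms with a boat shape. In the product `[CH2:4]=[CH:2][CH2:6][S:9][C:7](=[O:8])Sc1ccccc1F`, C7-O8 rises to a double bond, S9-C7 drops to a single bond, C4-C2 rises to a double bond and C2-C6 drops to a single bond; C6 is a methylene on S9, and C4 is the terminal methylene. Both barriers are electronic energies in the gas phase, counted from the reactant at its lowest located minimum, on geometries from B3LYP-D3(BJ)/def2-SVP. Between B3LYP-D3(BJ)/def2-SVP and ωB97M-V/def2-TZVP this step's barrier moves by +5.2 kcal/mol: from 24.4 kcal/mol to 29.6 kcal/mol. The 201 steps of its class computed alike show +5.1 kcal/mol in the median for that change, eight of ten between +4.1 kcal/mol and +5.8 kcal/mol: this step lies inside that span. An estimate for a next step of the class computed alike: its barrier at B3LYP-D3(BJ)/def2-SVP and the class's median on top, 1.0 kcal/mol either way, for the barrier at ωB97M-V/def2-TZVP; eight of ten or more of the counted steps bear that out. With nothing added this step's barriers at B3LYP-D3(BJ)/def2-SVP and at ωB97M-V/def2-TZVP lie 5.2 kcal/mol apart; adding the median gives 29.5 kcal/mol and leaves 0.1 kcal/mol: within the allowance. The 201 steps counted do not include this step.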